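How high is the barrier of this step, and is there only one number for it?

Look at the drawing first: `COC(=O)[C:2]#[N+:5][N-:1]C.C1CC1[C:7]#[CH:3]>>COC(=O)[c:2]1[n:5][n:1](C)[c:7](C2CC2)[cH:3]1`. In the first molecule, C2 carries the ester group and is triple-bonded to N5, which bears the positive formal charge. N1 sits next to N5, bears the negative formal charge and carries a methyl group. In the second molecule, C7 carries the cyclopropyl group, and C3 is the alkyne carbon at the end of the chain, with its hydrogen. Two bonds form, C2-C3 and N1-C7. The product has a five-membered ring, in which N1 keeps its methyl group, C7 its cyclopropyl group, C2 its ester group and C3 its hydrogen.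

The step drawn here, read from left to right, is a 1,3-dipolar cycloaddition of a nitrile imine to an alkyne.

Before looking at any number, let us see what one might predict from the structures alone. The forecaster reasoned that the ester on C2 would lower the frontier orbitals of the dipole. The forecaster thought that the cyclopropyl group would act as a mild donor and raise the occupied orbital of the alkyne. The forecaster concluded that both effects should keep the barrier from being high. For the reaction energy, the forecaster reasoned that two pi bonds would be traded for two new single bonds. The forecaster argued that the ring of the product would add a large further stabilisation.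

Now, one saddle point can be quoted as several numbers, all of them correct, so we have to agree on which one we mean. To fix the convention, what follows is electronic energy at ωB97M-V/def2-TZVP on geometries from B3LYP-D3(BJ)/def2-SVP in the gas phase, with each barrier counted from the separated molecules, wherever nothing else is named. For this saddle point we get a barrier of 8.6 kcal/mol at ωB97M-V/def2-TZVP//B3LYP-D3(BJ)/def2-SVP in the gas phase, in electronic energy, above the separated molecules. On the height of the climb: the blind forecast of 12.0 kcal/mol for the barrier in electronic energy above the separated molecules at ωB97M-V/def2-TZVP//B3LYP-D3(BJ)/def2-SVP in the gas phase came out 3.4 kcal/mol too high.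

That answers the first half of your question. For the second half, hold the geometries fixed and change only the level of theory. The barrier in electronic energy above the separated molecules in the gas phase, always with the saddle point and the minima on both sides as optimised at B3LYP-D3(BJ)/def2-SVP, comes to 3.4 kcal/mol at B3LYP-D3(BJ)/def2-SVP, 6.7 kcal/mol at B3LYP-D3(BJ)/def2-TZVP, 6.2 kcal/mol at PBE0-D3(BJ)/def2-TZVP, 10.1 kcal/mol at ωB97X-D/def2-TZVP and 8.6 kcal/mol at ωB97M-V/def2-TZVP. Each of these can be set against the level that supplied the geometries. To begin with, in electronic energy in the gas phase, the change from B3LYP-D3(BJ)/def2-SVP to B3LYP-D3(BJ)/def2-TZVP//B3LYP-D3(BJ)/def2-SVP raises the barrier, counted from the separated molecules, by 3.3 kcal/mol. Beside that, in electronic energy in the gas phase, the change from B3LYP-D3(BJ)/def2-SVP to PBE0-D3(BJ)/def2-TZVP//B3LYP-D3(BJ)/def2-SVP raises the barrier, counted from the separated molecules, by 2.8 kcal/mol. The third comparison is this one: in electronic energy in the gas phase, the change from B3LYP-D3(BJ)/def2-SVP to ωB97X-D/def2-TZVP//B3LYP-D3(BJ)/def2-SVP raises the barrier, counted from the separated molecules, by 6.7 kcal/mol.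

Solvent models come last. Going from the gas phase to a conductor-like polarizable continuum model of acetonitrile at B3LYP-D3(BJ)/def2-SVP, in electronic energy, raises the barrier, counted from the separated molecules, by 2.1 kcal/mol. Next to it, going from the gas phase to the SMD (solvation model based on density) continuum model of acetonitrile at B3LYP-D3(BJ)/def2-SVP, in electronic energy, raises the barrier, counted from the separated molecules, by 2.0 kcal/mol. Turning to the other solvent, going from the gas phase to a conductor-like polarizable continuum model of toluene at B3LYP-D3(BJ)/def2-SVP, in electronic energy, raises the barrier, counted from the separated molecules, by 1.2 kcal/mol. Alongside that, going from the gas phase to the SMD (solvation model based on density) continuum model of toluene at B3LYP-D3(BJ)/def2-SVP, in electronic energy, raises the barrier, counted from the separated molecules, by 1.3 kcal/mol.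

Finally, where does the step lead? The step has a reaction energy of -108.3 kcal/mol at B3LYP-D3(BJ)/def2-SVP in the gas phase, in electronic energy, between the minima at the two ends of the path. It also has a reaction energy of -112.7 kcal/mol at ωB97M-V/def2-TZVP//B3LYP-D3(BJ)/def2-SVP in the gas phase, in electronic energy, between the minima at the two ends of the path. The calculation then gives a reaction energy of -116.4 kcal/mol at ωB97M-V/def2-TZVP//B3LYP-D3(BJ)/def2-SVP in the gas phase, in electronic energy, between the separate, relaxed molecules of the two sides. The blind forecast of -75.0 kcal/mol for the reaction energy in electronic energy between the separate, relaxed molecules of the two sides at ωB97M-V/def2-TZVP//B3LYP-D3(BJ)/def2-SVP in the gas phase came out 41.4 kcal/mol too high.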